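What catches the eye on seeing `C[B:4](C)[CH2:7]/[CH:1]=[CH:5]/Cc1ccccc1>>C[B:4](C)[C@H:5](Cc1ccccc1)[CH:1]=[CH2:7]` is that the boron has changed carbons. As drawn, from left to right, this step is a 1,3-borotropic shift of an allylboron compound. On the left, boron carries two methyl groups and sits on the end carbon C7, with C1 next to it and a C1-C5 double bond beyond. On the right, boron sits on C5, the carbon that also bears the benzyl group, and a terminal double bond joins C7 and C1. B4-C5 forms and B4-C7 breaks. In the same step C1-C5 drops to a single bond and C7-C1 rises to a double bond. The phenyl ring and the two methyl groups stay as drawn.

The forecaster pictured the boron sliding across the three carbons in one cyclic arrangement with C7, C1 and C5. It reasoned that the empty p orbital on boron should ease that bridged geometry. The forecaster thought the carbon frame would need little distortion. The two methyl groups were thought to raise the barrier slightly. The forecaster reasoned that the product should be somewhat less stable than the reactant. It argued that boron on a more substituted carbon and a terminal vinyl group would cost some energy. The forecaster concluded that the shift should be easy, with a small push against it.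

The forecaster expected both boron-carbon distances at the transition state to be stretched beyond a normal single bond. It expected the forming B4-C5 to be a bit shorter than the breaking B4-C7. The two distances should be close to one another, and the forecaster judged the transition state central.

Now to the energies: unless something else is named, an energy here is an electronic energy at ωB97M-V/def2-TZVP on geometries from B3LYP-D3(BJ)/def2-SVP in the gas phase, and a barrier is counted from the reactant at its lowest located minimum. Between the two sides the calculation places a reaction energy in electronic energy between the separate, relaxed molecules of the two sides at ωB97M-V/def2-TZVP//B3LYP-D3(BJ)/def2-SVP in the gas phase that comes to 1.7 kcal/mol. The climb to the saddle point comes out as a 13.4 kcal/mol barrier in electronic energy above the reactant at its lowest located minimum at ωB97M-V/def2-TZVP//B3LYP-D3(BJ)/def2-SVP in the gas phase. The blind forecast of 14.0 kcal/mol for the barrier in electronic energy above the reactant at its lowest located minimum at ωB97M-V/def2-TZVP//B3LYP-D3(BJ)/def2-SVP in the gas phase came out 0.6 kcal/mol too high, which counts as a hit.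

Turning to the geometry, the two ends of the path frame the question, with B4-C7 at 1.59 Å at the reactant end of the path and B4-C5 at 1.59 Å at the product end of the path. The transition state itself has B4-C5 at 1.77 Å at the transition state. The forecast of 2.02 Å for B4-C5 came out 0.25 Å too long. The same structure has B4-C7 at 1.89 Å. The forecast of 2.12 Å for B4-C7 came out 0.23 Å too long.

How far have the bonds come, and where has the charge gone? The bond orders are of Wiberg's kind, in the IAO basis and the charges are IAO charges, at B3LYP-D3(BJ)/def2-SVP. The transition state has B4-C5 with a bond order of 0.63 at the transition state and B4-C7 with a bond order of 0.54. Along the carbon chain the same structure has C7-C1 with a bond order of 1.33 and C1-C5 with a bond order of 1.21. For the boron atom, the path runs from B4 with a charge of 0.35 e at the reactant end of the path to B4 with a charge of 0.18 e at the transition state. The carbon that boron leaves appears as C7 with a charge of -0.38 e at the reactant end of the path and then as C7 with a charge of -0.30 e at the transition state. The carbon that receives boron appears as C5 with a charge of -0.14 e at the reactant end of the path and then as C5 with a charge of -0.17 e at the transition state.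

Now the progress of the two bonds that boron trades. B4-C5 has made 65% of its change in bond order, and B4-C7 has made 47% of its change in bond order. At the transition state, B4-C7 is less advanced than B4-C5. Across the pair, the two forming and breaking bonds have made 56% of their change in bond order on average at the transition state. Along the path the bonds change in one stage. The blind forecast that the transition state would be central holds: this is a central transition state.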